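In `c1ccc([C:4]2=[CH:6][C:3](=[O:8])[C:1](=[O:10])[O:9]2)c(C2OCCO2)c1>>c1ccc([C:4]([CH:6]=[C:3]=[O:8])=[O:9])c(C2OCCO2)c1.[C-:1]#[O+:10]` the bonds that have to be broken are O9-C1 and C1-C3, and no bond forms between atoms that were apart. The step drawn here, read from left to right, is a loss of carbon monoxide from a furan-2,3-dione to an alpha-oxoketene. The reactant is built on a five-membered ring of the atoms C4, C6, C3, C1 and O9, with O9 as the only ring atom that is not carbon. Within this ring, C4 and C6 share a double bond, and C6 carries one hydrogen. C3 and C1 are adjacent carbonyl carbons, C3 bearing O8 and C1 bearing O10. C1 has three neighbours, O9, O10 and C3, and both bonds to be broken end at this atom. O9 links C1 to C4. C4 is the one ring atom with a carbon substituent, a benzene ring. On the carbon next to the point of attachment, that benzene ring carries a cyclic acetal: one carbon bonded to two oxygens that are joined by a two-carbon bridge, which makes a second five-membered ring. No bond of the benzene ring or of the acetal changes in this step, and none of their atoms carries a label. Breaking O9-C1 and C1-C3 opens the furan ring and releases C1 with O10 as carbon monoxide, in which the C1-O10 bond rises to a triple bond. In the organic product, O9-C4 rises to a double bond, which makes C4 a ketone carbon that keeps the aryl group. C6-C4 drops to a single bond and C3-C6 rises to a double bond, so C3 is a two-coordinate carbon bearing only O8 and C6. Barriers from the reactant at its lowest located minimum, in electronic energy, in the gas phase, on geometries optimised at B3LYP-D3(BJ)/def2-SVP. -1.1 kcal/mol: by so much this step's barrier moves from B3LYP/def2-SVP, 31.0 kcal/mol, to B3LYP-D3(BJ)/def2-SVP, 29.9 kcal/mol. The class's own record, 219 steps computed alike: a median move of -0.5 kcal/mol, eight of ten from -1.0 kcal/mol to -0.2 kcal/mol: this step lies under the lower end of that span. A small median move, -0.5 kcal/mol: on a next step of this class computed alike allow for 0.5 kcal/mol around the barrier at B3LYP/def2-SVP with the median added: so near the sum came to the barrier at B3LYP-D3(BJ)/def2-SVP in eight of ten or more of these steps. For this step the sum did not come within the allowance: 30.5 kcal/mol, 0.6 kcal/mol from its barrier at B3LYP-D3(BJ)/def2-SVP.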